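How close does a forecast made from the bare structures come to the calculation for this step?

Let us begin with what the forecaster could see, and what not. It had the structures, the bonds that change, the level and the medium in front of it, and it saw no number of the calculation. Here is the step as drawn: `[C@@]1(c2cc(F)cc(c2)F)(C(=O)N(C(=O)/C1=C/c1ccccc1)C1CCCCC1)N(c1ccc(OC)cc1)[C:9]([O:5][C:3](C)(C)[CH3:2])=[O:6]>>c1(F)cc(cc(c1)F)[C@@]1(N([C:9](=[O:5])[OH:6])c2ccc(cc2)OC)C(=O)N(C(/C1=C/c1ccccc1)=O)C1CCCCC1.C[C:3](=[CH2:2])C`. This is a loss of isobutene from a tert-butyl carbamate.

Read the labels with me. In the reactant, C9 is the carbonyl carbon of the carbamate, and it sits on a nitrogen that also bears a methoxyphenyl ring and a quaternary ring carbon. C9 carries the double-bonded O6 and the single-bonded O5. O5 is joined to C3, a carbon with three methyl groups. One of those methyl groups is C2, which holds H2. In the carbamic acid product, the former H2 sits on O6, and C9 is double-bonded to O5. The other product, `C[C:3](C)=[CH2:2]`, has C3 double-bonded to C2. So O6-H2 forms, O5-C3 breaks and C2-H2 breaks. C9-O6 falls to a single bond. C9-O5 turns into a double bond, and C3-C2 rises to a double bond.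

The forecaster reasoned that the tertiary carbon C3 would stabilise positive charge well. It expected the O5-C3 bond to stretch far ahead of the proton transfer, and it pictured a cation-like fragment facing a carboxylate-like carbamate unit. The forecaster thought that the methyl hydrogens of that fragment would be acidic and that O6 would be quite basic. It expected the proton to be in flight at the transition state, and it expected delivery to O6 to be incomplete. The forecaster thought that donation from the nitrogen lone pair into the carbonyl would raise the basicity of O6. The forecaster reasoned that the gas phase would offer no help to charge separation and that the barrier should stay high.

Now to the calculation. The source of both geometries and energies is OrbMol v2, a neural network potential. The potential approximates ωB97M-V in def2-TZVPD. Every electronic energy includes a correction from a small network trained on similar steps at the potential's target DFT level. In what follows, barriers start from the path's first minimum, in gas-phase electronic energy.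

Take the carbon-oxygen bond that breaks: the optimised structures have O5-C3 of length 1.46 Å at the path's start and an O5-C3 distance of 2.20 Å at the saddle point. The guess of 2.30 Å for O5-C3 turned out 0.10 Å too long. Turn to the bond that forms to H2: here the computation finds O6-H2 measuring 0.98 Å at the path's end and an O6-H2 distance of 1.40 Å at the saddle point. The forecast of 1.30 Å for O6-H2 proved 0.10 Å too short. On the carbon side of H2, the structures show a C2-H2 length of 1.09 Å at the reactant end and a C2-H2 distance of 1.26 Å at the saddle point.

To say how far each bond has changed, note that Wiberg bond orders stem from GFN2-xTB. The bonds that form or break show an O6-H2 bond order of 0.28 at the saddle, an O5-C3 bond order of 0.19 and a C2-H2 bond order of 0.54. The three neighbouring bonds show a C9-O6 bond order of 1.31, a C9-O5 bond order of 1.45 and a C3-C2 bond order of 1.37.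

Last come the energies. In energy, the step shows a 13.5 kcal/mol reaction energy from the first minimum to the last, where the products lie together as one complex. For the saddle point, the computation shows a barrier that comes to 42.0 kcal/mol. The blind guess of 39.0 kcal/mol for the barrier ended up 3.0 kcal/mol too low. A single initial conformer lies behind the barrier. Electronic energies hold no zero-point energy, while a hydrogen moves in this step.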